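Notes to self on one ring-closing step, `[CH:1]#[N+:2][NH-:5].O=C(C(F)(F)F)[CH:7]=[CH2:3]>>O=C(C(F)(F)F)[C@H:7]1[CH:1]=[N:2][NH:5][CH2:3]1`. Start with what is drawn. Partner A is `[CH:1]#[N+:2][NH-:5]`, which bears C1, N2 and N5, and partner B is `[CH2:3]=[CH:7]C(=O)C(F)(F)F`, which bears C3 and C7. The three-atom chain of partner A runs C1, N2, N5, with a formal positive charge on N2, a formal negative charge on N5, and one hydrogen each on C1 and N5. In partner B, C3 is an unsubstituted methylene end, while C7 carries the ketone carbonyl, and the trifluoromethyl group sits on the other side of that carbonyl carbon.

What has to happen? C1-C7 forms and N5-C3 forms, so a ring closes. The product ring holds five atoms. C1-N2 drops to a double bond, and C7-C3 drops to a single bond. At the saddle point the reacting atoms form a ring of five atoms, with the ketone carbonyl s-cis to the reacting C7-C3 double bond.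

The forecaster reasoned that the trifluoromethyl ketone pulls electrons out of the alkene and that C3 should carry the larger share of the empty orbital. It thought that the contact of the nitrogen end with C3 would be the electronically better and freer one, so it expected N5-C3 to be the more developed bond and the closer contact. The forecaster judged that a reactive partner A meeting such an alkene should pay only a small price, counted from a complex that would already lie below the free molecules.

Now the geometry. The optimised saddle point has C1-C7 at 2.47 Å and N5-C3 at 2.20 Å at the transition state. On the carbon-carbon contact, the forecast of 2.42 Å for C1-C7 was 0.05 Å too short, which counts as a hit. The forecast of 2.12 Å for N5-C3 was 0.08 Å too short, which counts as a hit.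

How far have the bonds come? A convention to note: the charges are IAO charges and the bond orders are of Wiberg's kind, in the IAO basis, at B3LYP-D3(BJ)/def2-SVP. In the calculation C1-C7 has made 19% of its change in bond order at the transition state, and N5-C3 has made 30% of its change in bond order. As for which of the two has the advantage, the blind forecast that N5-C3 would be further along than C1-C7 at the transition state has the numbers leaning its way: they put N5-C3 ahead, though not by enough on every measure for a firm call. The motion across the top has a single imaginary frequency of 336i cm-1, and of the stretching of the two forming bonds in the imaginary mode, N5-C3 makes up 55%. Where on the path does this lie? This is an early transition state.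

Which partner gives electrons? Partner A has given up 0.14 e of charge at the transition state.

Now the energies, with their convention: the level is ωB97M-V/def2-TZVP//B3LYP-D3(BJ)/def2-SVP in the gas phase and the energies are given in enthalpy, unless something else is named; a barrier is counted from the complex of the two partners. The climb comes out as a 5.9 kcal/mol barrier in enthalpy above the complex of the two partners at ωB97M-V/def2-TZVP//B3LYP-D3(BJ)/def2-SVP in the gas phase. The step ends at a -56.2 kcal/mol reaction energy in enthalpy between the minima at the two ends of the path at ωB97M-V/def2-TZVP//B3LYP-D3(BJ)/def2-SVP in the gas phase. Regarding the height of the climb, the blind forecast of 8.0 kcal/mol for the barrier in enthalpy above the complex of the two partners at ωB97M-V/def2-TZVP//B3LYP-D3(BJ)/def2-SVP in the gas phase was 2.1 kcal/mol too high.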